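I start with what is drawn: `CC(=O)[C@H:9]([CH:5]=[CH2:4])[O:1][C:6](N(C)C)=[CH2:8]`. O1 links two carbons. One is C6, which carries the dimethylamino group and a double bond to the methylene C8. The other is C9, which carries the acetyl group and the vinyl group made of C5 and C4. The product is `CC(=O)/[CH:9]=[CH:5]\[CH2:4][CH2:8][C:6](N(C)C)=[O:1]`. I read off the changes. C8-C4 forms. O1-C9 breaks. C6-O1 rises to a double bond, and so does C9-C5. C8-C6 drops to a single bond, and so does C5-C4. At the transition state the reacting atoms form a ring of six atoms, in a boat shape, with the acetyl carbonyl group s-cis to the forming C9-C5 double bond.

How high is the climb? The forecaster reasoned that the amino group on C6 pushes electron density toward O1-C9 and loosens it. It reasoned that the acetyl group on C9 would stabilise the developing allylic character. The forecaster thought that a chair path would therefore be cheap. It expected the boat to suffer from eclipsing and flagpole contacts and to lie above the chair. For the reaction energy, the forecaster argued that an amide carbonyl, a new carbon-carbon single bond and a conjugated enone should pay well, and it thought that the cis alkene would take a bit back.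

I fix the convention: barriers are counted from the reactant at its lowest located minimum; unless something else is named they are given in electronic energy, in the gas phase, at ωB97M-V/def2-TZVP//B3LYP-D3(BJ)/def2-SVP. For the boat saddle point I get a 27.6 kcal/mol barrier in electronic energy above the reactant at its lowest located minimum at ωB97M-V/def2-TZVP//B3LYP-D3(BJ)/def2-SVP in the gas phase. The blind forecast of 28.0 kcal/mol for the barrier in electronic energy above the reactant at its lowest located minimum at ωB97M-V/def2-TZVP//B3LYP-D3(BJ)/def2-SVP in the gas phase lies 0.4 kcal/mol over the calculated value and counts as a hit. On to the other side of the step: the blind forecast of -24.0 kcal/mol for the reaction energy in electronic energy between the separate, relaxed molecules of the two sides at ωB97M-V/def2-TZVP//B3LYP-D3(BJ)/def2-SVP in the gas phase lies 11.8 kcal/mol over the calculated value.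

Now I change the kind of energy, one layer at a time. With zero-point energy, the same saddle point has a 26.7 kcal/mol barrier in electronic energy with zero-point energy above the reactant at its lowest located minimum at ωB97M-V/def2-TZVP//B3LYP-D3(BJ)/def2-SVP in the gas phase. The thermal step comes next: going from electronic energy to enthalpy at B3LYP-D3(BJ)/def2-SVP in the gas phase lowers the barrier, counted from the reactant at its lowest located minimum, by 1.3 kcal/mol. Then comes a 28.6 kcal/mol barrier in free energy (harmonic, 1 atm) above the reactant at its lowest located minimum at ωB97M-V/def2-TZVP//B3LYP-D3(BJ)/def2-SVP in the gas phase. With the low modes treated differently, I find a 27.7 kcal/mol barrier in free energy (low modes after Grimme, 1 atm) above the reactant at its lowest located minimum at ωB97M-V/def2-TZVP//B3LYP-D3(BJ)/def2-SVP in the gas phase. The standard state of a free energy for dissolved species is a fixed concentration of one mole per litre in place of a fixed gas pressure. In that state I note a 27.7 kcal/mol barrier in free energy (low modes after Grimme, 1 M) above the reactant at its lowest located minimum at ωB97M-V/def2-TZVP//B3LYP-D3(BJ)/def2-SVP in the gas phase.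

Next I keep the geometries and change the level: on the geometries optimised at B3LYP-D3(BJ)/def2-SVP, the saddle point's and those of the minima on both sides, the barrier in electronic energy above the reactant at its lowest located minimum in the gas phase comes to 19.3 kcal/mol at B3LYP-D3(BJ)/def2-SVP, 28.8 kcal/mol at M06-2X/def2-TZVP, 23.3 kcal/mol at PBE0-D3(BJ)/def2-TZVP, 27.2 kcal/mol at ωB97X-D/def2-TZVP and 27.6 kcal/mol at ωB97M-V/def2-TZVP. Against the geometry's own level, going from B3LYP-D3(BJ)/def2-SVP to M06-2X/def2-TZVP//B3LYP-D3(BJ)/def2-SVP, in electronic energy in the gas phase, raises the barrier, counted from the reactant at its lowest located minimum, by 9.5 kcal/mol. Likewise, going from B3LYP-D3(BJ)/def2-SVP to PBE0-D3(BJ)/def2-TZVP//B3LYP-D3(BJ)/def2-SVP, in electronic energy in the gas phase, raises the barrier, counted from the reactant at its lowest located minimum, by 4.0 kcal/mol.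

The medium is what remains. For acetonitrile, going from the gas phase to the SMD (solvation model based on density) continuum model of acetonitrile at B3LYP-D3(BJ)/def2-SVP, in electronic energy, moves the barrier, counted from the reactant at its lowest located minimum, by 0.2 kcal/mol, which counts as about the same. For toluene, going from the gas phase to the SMD (solvation model based on density) continuum model of toluene at B3LYP-D3(BJ)/def2-SVP, in electronic energy, moves the barrier, counted from the reactant at its lowest located minimum, by 0.3 kcal/mol, which counts as about the same.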